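Bonds to make and break in `N[N:1]([CH:7]=O)[CH2:8]N>>N/[N:1]=[CH:8]\N.O=[CH2:7]`: C7-H8 has to form, C8-H8 and N1-C7 have to break, and C8-N1 rises to a double bond. The steps of its class are taken from two public data sets and computed anew: those in which the same pattern of bonds between the same elements forms, breaks and changes in order.

Now the reactant, atom by atom. `N[CH2:8][N:1](N)[CH:7]=O` is a single neutral molecule, a formamide, and the step has no second reactant. Its nitrogen N1 carries three groups and no hydrogen: the formyl carbon C7, an amino group, and the methylene carbon C8. C7 has a double bond to oxygen, one hydrogen of its own, and its single bond to N1. C8 has an amino group of its own, the single bond to N1, and two hydrogens. One of those hydrogens is H8, the one that changes partner; the other carries no label and stays put as drawn. So C7 and C8 are both joined to N1, and neither is joined to the other. Note to self: the two amino groups carry no labels, and their bonds appear the same on both sides of the arrow. The oxygen on C7 keeps its double bond as drawn too.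

One molecule goes in and two come out. What is new in `N/[CH:8]=[N:1]\N` is the double bond between C8 and N1: C8 now bears its amino group and one hydrogen, and N1 bears its amino group alone. The other product, `[CH2:7]=O`, is formaldehyde: C7 has lost its nitrogen and bears the former H8 as a new hydrogen beside its own. At the saddle point the reacting atoms N1, C7, H8 and C8 form a ring of four atoms.

Electronic energies in the gas phase, barriers from the minimum at the reactant end of the path; both levels on geometries from B3LYP-D3(BJ)/def2-SVP.

This step's barrier reads 68.8 kcal/mol at B3LYP/def2-SVP and 68.5 kcal/mol at B3LYP-D3(BJ)/def2-SVP, a move by -0.3 kcal/mol.

That move has a median of -0.3 kcal/mol in its class (86 steps computed alike) and runs from -0.7 kcal/mol to +0.2 kcal/mol in eight of ten: this step lies inside that span.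

A small median move, -0.3 kcal/mol: what counts on a next step of this class computed alike is the allowance, 0.5 kcal/mol around the barrier at B3LYP/def2-SVP with the median added: it held in eight of ten or more of these steps.

On this step itself 68.8 kcal/mol with the median added gives 68.5 kcal/mol, 0.0 kcal/mol from the 68.5 kcal/mol at B3LYP-D3(BJ)/def2-SVP: within that allowance; taken as it is, the barrier at B3LYP/def2-SVP misses that at B3LYP-D3(BJ)/def2-SVP by 0.3 kcal/mol; this step is one of the 86 steps counted.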